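A: Take the groups next to the metal first. `[Pd:4]<-1(<-[CH2:1]=[CH2:2]1)(<-[P:6](C(C)(C)C)(C)C(C)(C)C)([Br:5])[c:3]1cc2cc(C(N3CCN(C)CC3)=O)[nH]c2c(c1)C>>[Pd:4]1<-2(<-[c:3]3(cc(C)c4[nH]c(cc4[cH]23)C(N2CCN(CC2)C)=O)[CH2:2][CH2:1]1)(<-[P:6](C(C)(C)C)(C)C(C)(C)C)[Br:5]`

B: In the starting complex Pd4 bears di-tert-butylmethylphosphine and bromide. Ethylene, through C1 and C2, and the aryl carbon C3 of an indole ring fill the other places; that ring also carries a methyl group and a methylpiperazine amide.

A: Which method stands behind this step?

B: The origin of both geometries and energies is a neural network potential named OrbMol v2.

A: What happens on the metal?

B: What happens here is the shift of an aryl carbon from palladium to a bound alkene. As drawn, C3-C2 forms, Pd4-C2 breaks and Pd4-C3 loosens. The amide, the piperazine and the tert-butyl groups on P6 stay as drawn at both ends.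

A: Where do the other ligands stand?

B: At the start C3 stands across Pd4 from Br5, at the end C1 from P6; rearranged forms were not computed. At the start the alkene already lies in the plane of the other ligands, and the cost of turning it from an upright form is not counted.

A: And the aryl ring at the end of the step?

B: At the end the ring that moved is held side-on by Pd4, through C3 and a neighbouring carbon, drawn as two arrows.

A: Tell me the forecast.

B: The forecaster had the structures, the type of step, the method and a remark on the start, but no number. It took the metal for a neutral palladium centre with the aryl carbon C3 already beside the alkene, needing no prior rearrangement. In a neutral complex the bromide gave strongly and the alkene stayed less activated than in a cationic analogue, which pointed the forecaster to a moderate barrier and away from a very low one. The phosphine across from the alkene weakened that bond and helped a little, yet it was going to end across from the new alkyl carbon C1, and the forecaster counted that pair of strong donors as a penalty growing along the path, one that raised the barrier and cut the driving force. The tert-butyl groups seemed to add only mild crowding, ethylene carried no substituents, and the remote amide and piperazine seemed of little account. The electron-rich indole-type ring was judged ready to move, turning perpendicular to the plane for its pi cloud to assist. For the whole step, the forecaster weighed a new carbon-carbon sigma bond in place of the alkene pi bond, and a side-on arene contact partly filling the vacated site, against the weakness of that contact and the alkyl still opposite phosphine, and settled on a moderately downhill step. The saddle point was pictured as early to central, with Pd4-C3 only slightly stretched and the aryl carbon still bridging.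

A: What did the calculation find for the atoms that react?

B: At the top C3-C2 comes to 1.99 Å; it is 2.68 Å at the outset and 1.52 Å at the finish. At the outset Pd4-C3 is 2.02 Å, at the top 2.12 Å. Pd4-C2 is 2.37 Å at the top, against 2.42 Å at the outset and 2.68 Å at the finish. C1-C2 goes from 1.35 Å at the outset to 1.42 Å at the top and to 1.51 Å at the finish. Pd4-C1 is 2.10 Å at the top and 2.03 Å at the finish.

A: And the ligands that stay on the metal?

B: At the top Pd4-P6 stands at 2.38 Å; it is 2.32 Å at the outset and 2.46 Å at the finish. At the top Pd4-Br5 reads 2.49 Å; it is 2.56 Å at the outset and 2.46 Å at the finish. The angle P6-Pd4-Br5 is 94° at the outset, 95° at the top and 96° at the finish.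

A: How did the forecast geometry fare?

B: The forecast of 2.00 Å for C3-C2 in the transition state proved 0.01 Å too long. The forecast of 2.08 Å for Pd4-C3 at the saddle turned out 0.04 Å too short.

A: Which level stands behind the energies?

B: OrbMol v2 was fitted to ωB97M-V/def2-TZVPD, and a small network trained at this level on like steps corrected its electronic energies.

A: Give me the scale, then the climb.

B: Gas-phase electronic energy is meant, measured from the starting minimum. The step has a 12.4 kcal/mol barrier. One initial conformer stands behind the barrier.

A: And the end of the step?

B: Counted from the start, the final form is 13.9 kcal/mol lower.

A: How did the forecast energies fare?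

B: For the barrier the forecast was 17.0 kcal/mol, 4.6 kcal/mol too high. The guess for the end minus the start, -11.0 kcal/mol, came out 2.9 kcal/mol too high.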